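The bonds to be made and broken can be read by their atom labels from the reaction as drawn: `C/[N:6]=[N+:7](\C)[N-:4]C(=O)C(F)(F)F.C/[CH:5]=[CH:8]/[N+](=O)[O-]>>C[N:6]1[N:7](C)[N:4](C(=O)C(F)(F)F)[C@@H:8]([N+](=O)[O-])[C@@H:5]1C`. The step drawn here, read from left to right, is a 1,3-dipolar cycloaddition of an azimine to an alkene. Two bonds form, N6-C5 and N4-C8. Nothing breaks outright: N6-N7 drops to a single bond, and C5-C8 drops to a single bond. The azimine on the left is an open chain of three nitrogens. N6, at one end, carries a methyl group and is drawn double-bonded to N7. N7, the middle atom, carries a second methyl group and the formal positive charge. N4, at the other end, carries the formal negative charge and a trifluoroacetyl group, attached through its carbonyl carbon. The alkene partner is a two-carbon unit with one substituent at each end: C5 bears a methyl group and a hydrogen, and C8 bears a nitro group, attached through its nitrogen, and a hydrogen. The methyl and nitro groups are drawn trans across the double bond. The product is a single molecule built on a saturated five-membered ring of three nitrogens and two carbons, in the sequence N6, N7, N4, C8, C5. The formal charges on N7 and N4 are gone from the drawing. C8 now holds two nitrogens, N4 and that of the nitro group, and C5 holds N6 and its methyl group. Both ring carbons are drawn as stereocentres, each with one hydrogen. The comparison is of electronic energies in the gas phase; the geometries come from B3LYP-D3(BJ)/def2-SVP and stay the same at both levels; each reaction energy is taken between the separate, relaxed molecules of the two sides. This step's reaction energy is -36.6 kcal/mol at B3LYP/def2-SVP and -47.7 kcal/mol at B3LYP-D3(BJ)/def2-SVP, a shift of -11.1 kcal/mol. Within the class, over 232 counted steps, the median shift is -9.4 kcal/mol, with eight of ten between -10.9 kcal/mol and -7.8 kcal/mol; this step is among those counted and lies under that span. With a further step of this class in hand, take 9.4 kcal/mol off its reaction energy at B3LYP/def2-SVP to estimate the one at B3LYP-D3(BJ)/def2-SVP, usually to within 1.6 kcal/mol (how far that span reaches from its median); such a margin covers the move from one level to the other and says nothing of the error left at the second. This step by the rule: -36.6 kcal/mol less 9.4 kcal/mol comes to -46.0 kcal/mol, against -47.7 kcal/mol at B3LYP-D3(BJ)/def2-SVP; the difference, 1.7 kcal/mol, is outside the margin.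

How often such an estimate holds was counted on some computed cases of the class; for further cases it may hold less often.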